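`CC(C)(C)[N+:4]([B-:1](F)(F)[CH2:2][CH:7]=[CH2:6])=[CH2:5]`

The bonds that have to be made and broken are C6-C5 and C2-B1, and the reaction that carries them, as drawn, is `CC(C)(C)[N+:4]([B-:1](F)(F)[CH2:2][CH:7]=[CH2:6])=[CH2:5]>>CC(C)(C)[N:4]([B:1](F)F)[CH2:5][CH2:6][CH:7]=[CH2:2]`. The step drawn here, read from left to right, is a transfer of the allyl group from boron to the imine carbon within the adduct of an allylborane with an imine, over a ring of six, giving an aminoborane. On the left stands one molecule, `CC(C)(C)[N+:4]([B-:1](F)(F)[CH2:2][CH:7]=[CH2:6])=[CH2:5]`, with a formal positive charge on N4 and a formal negative charge on B1. The allyl group is attached to B1 through its methylene carbon C2; C7 is its central carbon, and C6 is its far methylene end, joined to C7 by a double bond. Two fluorine atoms also sit on B1, and a tert-butyl group sits on N4, where C5 is the methylene end of the carbon-nitrogen double bond. On the right stands one molecule again, `CC(C)(C)[N:4]([B:1](F)F)[CH2:5][CH2:6][CH:7]=[CH2:2]`, which carries no formal charge. The new bond C6-C5 joins the far end of the allyl group to the imine carbon, and C2-B1 is lost. Around these two changes, C6-C7 drops to a single bond, C7-C2 rises to a double bond, and N4-C5 drops to a single bond. On the product side the chain on N4 reads C5, C6, C7, C2, with C2 as its terminal methylene. The six reacting atoms, in ring order, are B1, C2, C7, C6, C5 and N4. Everything here is at B3LYP-D3(BJ)/def2-SVP in the gas phase, the geometries and harmonic frequencies too; in this class one molecule becomes another; each reaction energy is the difference between the reactant and the product, each at its lowest located minimum: what the product side has, less what the reactant side has; ideal gases, 1 atm for each species, 298.15 K: so the free energies are defined; the entropy term is the step's change of entropy times minus the temperature, and entropy that is lost gives that term a plus sign. This step has an electronic reaction energy of -21.7 kcal/mol; in free energy it stands at -20.6 kcal/mol: a correction of +1.1 kcal/mol. The correction splits into +1.6 kcal/mol from zero-point energy and thermal enthalpy and -0.5 kcal/mol from the entropy term. For the 17,607 computed steps of whatever class in which one molecule becomes another, the largest with 26 non-hydrogen atoms, +0.1 kcal/mol is the median correction, and from -1.6 kcal/mol to +3.1 kcal/mol lie four in five; where no class is known, the rule by the count of molecules adds nothing to the electronic reaction energy; keep a margin of 3.0 kcal/mol. For the 192 steps counted in this class alone the correction has a median of +1.5 kcal/mol and spans +0.5 kcal/mol to +2.6 kcal/mol in four cases of five; this step lies inside that range. On a further step of the class the estimate of the reaction energy in free energy is its electronic reaction energy plus 1.5 kcal/mol, with a margin of 1.1 kcal/mol, and at least four in five of the counted corrections lie that near the median; the two margins come from how far the corrections scatter; the error of the level itself is in neither; a class whose margin is over half of its median (1.1 kcal/mol on 1.5 kcal/mol) settles the correction's sign in four cases of five and leaves its size between +0.5 kcal/mol and +2.6 kcal/mol: the sign carries over, the amount does not. Here the rule by the count of molecules leaves -21.7 kcal/mol as it stands, and the calculation gives -20.6 kcal/mol: a gap of 1.1 kcal/mol, inside that rule's margin of 3.0 kcal/mol. The class's rule on this step: -21.7 kcal/mol plus 1.5 kcal/mol gives -20.2 kcal/mol, which lies 0.4 kcal/mol from the computed -20.6 kcal/mol, inside the class's margin of 1.1 kcal/mol; here the class's rule comes nearer.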